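`C[C:1](=[CH2:8])[CH-:6][N+:2]#[C:7]C1CCCC1`

One bond has to be made, C7-C8, and the drawing breaks none: `C[C:1](=[CH2:8])[CH-:6][N+:2]#[C:7]C1CCCC1>>C[C:1]1=[CH:6][N:2]=[C:7](C2CCCC2)[CH2:8]1`. The step drawn here, read from left to right, is a 1,5-electrocyclisation of a C-vinyl nitrile ylide. The reactant is an open chain with two formal charges on neighbouring atoms, the negative one on C6, which bears a single hydrogen, and the positive one on N2. C7-N2 is drawn as a triple bond, and C7 carries the cyclopentyl group. C1 carries a methyl group, and C1-C8 is a double bond that ends the chain in a methylene carbon, C8, with two hydrogens. The product is a cyclic imine, a five-membered ring with one nitrogen and no formal charge. The new bond C7-C8 joins the carbon bearing the cyclopentyl group to the methylene carbon and closes that ring. C1-C8 drops to a single bond, and C6-C1 rises to a double bond. C7-N2 stands as a double bond on the product side, and it is the imine of the ring. C8 is the one ring carbon with no double bond to it. The two reaction energies told here are taken between the reactant and the product, each at its lowest located minimum, as the product side's energy less the reactant side's; a single level serves throughout, B3LYP-D3(BJ)/def2-SVP in the gas phase, for geometries and harmonic frequencies too; throughout this class one molecule becomes another. In electronic energy the reaction energy is -40.2 kcal/mol, with zero-point energy -38.5 kcal/mol: this step's correction comes to +1.7 kcal/mol. Zero-point energy is what vibrations hold even at absolute zero; as many molecules leave as entered, and what changes is how stiff the vibrations are. Over 14,077 computed steps of every class in which one molecule becomes another (up to 26 non-hydrogen atoms), 0.0 kcal/mol is the median correction, and from -0.9 kcal/mol to +1.8 kcal/mol lie four in five; for any such step of a class not counted here the electronic reaction energy stands as the estimate; margin 1.8 kcal/mol. In this one class 99 steps are counted: median correction +1.9 kcal/mol, four fifths of them between +1.6 kcal/mol and +2.1 kcal/mol; this step's own correction lies inside that range. With the class known, add 1.9 kcal/mol to a further step's electronic reaction energy to get the one with zero-point energy, with a margin of 0.3 kcal/mol, that range's farthest reach from its median; what the margin covers is the correction's spread, not the error of a reaction energy. Worked on this step, the rule by the count of molecules keeps -40.2 kcal/mol; computed: -38.5 kcal/mol; 1.7 kcal/mol apart, inside the count's margin of 1.8 kcal/mol. The class's rule yields -40.2 kcal/mol plus 1.9 kcal/mol, that is -38.3 kcal/mol, and leaves 0.2 kcal/mol to the computed -38.5 kcal/mol: inside the class's margin of 0.3 kcal/mol; here the class's rule comes nearer. B3LYP-D3(BJ)/def2-SVP puts this step's electronic reaction energy too high: on the same geometries ωB97M-V/def2-TZVP gives -48.8 kcal/mol.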